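`C[N@+:1](c1ccc(F)cc1)([CH2:6][C:5]#[CH:4])[O-:8]`

You want C4-O8 and C6-N1 in view as you read `C[N@+:1](c1ccc(F)cc1)([CH2:6][C:5]#[CH:4])[O-:8]>>C[N:1](c1ccc(F)cc1)[O:8][CH:4]=[C:5]=[CH2:6]`: which of the two has to be made, and which broken?

The step drawn here, read from left to right, is a [2,3] shift of propargylamine N-oxides to O-allenyl hydroxylamines.

C4-O8 has to be made, and C6-N1 has to be broken. What is the reactant? An amine oxide: N1 carries the formal positive charge and O8 the formal negative charge. N1 also bears a methyl group, a fluorophenyl group with its fluorine para to N1, and the propargyl chain through C6. With four different groups, N1 is a stereocentre as drawn. Now walk along the chain: C6 is a methylene carbon joined to C5, C5 is triple-bonded to C4, and C4 is the terminal carbon with one hydrogen. And the product? N1 is neutral and bonded to O8, O8 carries no formal charge, and O8 is bonded to C4. C4-C5 drops to a double bond. C5-C6 rises to a double bond. C4, C5 and C6 form an allene: C4 holds O8 and one hydrogen, C5 is the middle carbon, and C6 is a terminal methylene.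

A solvent model enters by single points alone, on the geometries optimised in the gas phase; all barriers rest on electronic energies from B3LYP-D3(BJ)/def2-SVP; a barrier is counted from the reactant at its lowest located minimum. This step has a barrier of 15.0 kcal/mol in a conductor-like polarizable continuum model of acetonitrile and one of 14.1 kcal/mol in the SMD (solvation model based on density) continuum model of acetonitrile: the change of model shifts the barrier by -0.9 kcal/mol. In the class as counted, 36 steps, a median shift of -1.1 kcal/mol is found, and a span of -1.7 kcal/mol to -0.8 kcal/mol for eight of ten; this step, itself counted, lies within that span. With a further step of the class in view, the barrier in the conductor-like model of acetonitrile less 1.1 kcal/mol serves as the estimate of the one in the SMD model of acetonitrile; that estimate has a margin of 0.6 kcal/mol, the span's greatest distance from the median; no error of a continuum model is in that margin, only the spread of the shift; the margin of this class is larger than half of its median shift (0.6 kcal/mol against 1.1 kcal/mol): in eight of ten counted steps the barrier shifts the same way, by -1.7 kcal/mol at one end and -0.8 kcal/mol at the other, so the class gives the direction and not the size. Carried out on this step, the rule gives 15.0 kcal/mol less 1.1 kcal/mol, that is 13.9 kcal/mol, and the calculation in the SMD model of acetonitrile has 14.1 kcal/mol; the gap, 0.2 kcal/mol, lies inside the margin; without the 1.1 kcal/mol of the rule the gap is 0.9 kcal/mol. On the same geometries the more reliable ωB97M-V/def2-TZVP puts this step's gas-phase barrier 10.2 kcal/mol higher than B3LYP-D3(BJ)/def2-SVP does.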